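Good morning, and keep your eyes on the drawings for a moment. Take the methyl member, `C[C:8]([CH:2]=[CH2:5])=[CH2:4].N#C/[CH:7]=[CH:9]/Cl>>C[C:8]1=[CH:2][CH2:5][C@H:9](Cl)[C@@H:7](C#N)[CH2:4]1`. The diene `[CH2:5]=[CH:2][C:8](=[CH2:4])C` has four carbons in a row, C4, C8, C2 and C5, and the methyl group sits on C8, one of the two inner carbons. The outer carbons, C4 and C5, are plain methylene ends. The alkene `N#C/[CH:7]=[CH:9]/Cl` has a cyano group on C7 and a chlorine atom on C9, and this molecule stays the same in every member.

What happens to these atoms? Two bonds form, C5-C9 and C4-C7, and the reacting atoms make a ring of six atoms at the transition state. C2-C8 rises to a double bond. C5-C2, C8-C4 and C9-C7 each drop to a single bond.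

What differs from member to member? Only the group on C8. You will notice that C8 takes up no new bond itself. It stands next to C4, the carbon that bonds to the cyano-bearing C7, and next to C2, whose neighbour C5 bonds to the chlorine-bearing C9. In the product, the group sits on the ring double bond C2-C8.

How would you sort the eleven groups? Go by the atom joined to C8. Carbon comes in the methyl, ethyl, propyl and cyclopropyl members, and also in the trifluoromethyl member, `[CH2:5]=[CH:2][C:8](=[CH2:4])C(F)(F)F`, where that carbon bears three fluorine atoms. Oxygen comes in the methoxy member, `[CH2:5]=[CH:2][C:8](=[CH2:4])OC`, and in the acetoxy member, `[CH2:5]=[CH:2][C:8](=[CH2:4])OC(C)=O`, where the oxygen also bears a carbonyl carbon. A halogen stands on C8 in the fluoro, chloro and bromo members. Sulfur comes once, in the methylsulfonyl member, `C=CC(=C)S(C)(=O)=O`.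

That leaves two open questions. How high is each barrier, and what else changes from one group to the next?

Now for energies, and what follows is electronic energy at ωB97M-V/def2-TZVP on geometries from B3LYP-D3(BJ)/def2-SVP in the gas phase wherever nothing else is named, with each barrier counted from the separated molecules. Each member's transition state is the exo one; the endo paths are not compared here. Begin with two alkyl groups: the barrier in electronic energy above the separated molecules at ωB97M-V/def2-TZVP//B3LYP-D3(BJ)/def2-SVP in the gas phase for the methyl member, 20.6 kcal/mol, and that for the ethyl member, 19.7 kcal/mol, are about the same. Next, set the propyl member beside a halogen member: the barrier in electronic energy above the separated molecules at ωB97M-V/def2-TZVP//B3LYP-D3(BJ)/def2-SVP in the gas phase for the propyl member, 19.2 kcal/mol, is lower than that for the bromo member, 20.5 kcal/mol. The cyclopropyl member comes out with a 19.2 kcal/mol barrier in electronic energy above the separated molecules at ωB97M-V/def2-TZVP//B3LYP-D3(BJ)/def2-SVP in the gas phase for the cyclopropyl member. Then put the group with three fluorine atoms beside the chloro member: the barrier in electronic energy above the separated molecules at ωB97M-V/def2-TZVP//B3LYP-D3(BJ)/def2-SVP in the gas phase for the trifluoromethyl member, 19.2 kcal/mol, is lower than that for the chloro member, 20.8 kcal/mol. What of the acetoxy and methylsulfonyl groups? Here the barrier in electronic energy above the separated molecules at ωB97M-V/def2-TZVP//B3LYP-D3(BJ)/def2-SVP in the gas phase for the acetoxy member, 18.4 kcal/mol, and that for the methylsulfonyl member, 17.6 kcal/mol, are about the same. And where do the methoxy and fluoro members stand? In the calculation, the highest barriers in electronic energy above the separated molecules at ωB97M-V/def2-TZVP//B3LYP-D3(BJ)/def2-SVP in the gas phase in the series are about the same: 22.4 kcal/mol for the methoxy member and 22.0 kcal/mol for the fluoro member. Over all the members you have a range of 4.8 kcal/mol between the lowest and the highest value of the barrier in electronic energy above the separated molecules at ωB97M-V/def2-TZVP//B3LYP-D3(BJ)/def2-SVP in the gas phase in the series.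

Which other quantity changes along with the barrier? Look at the transition state itself, and note that the bond orders are of Wiberg's kind, in the IAO basis, at B3LYP-D3(BJ)/def2-SVP. The transition state is early in all eleven members.

Take one length, the distance between the two carbons of the new bond at the chlorine-bearing end, and go through the groups in the order of our sorting. The three open-chain alkyl members have C5-C9 at 2.14 Å at the transition state of the methyl member, C5-C9 at 2.15 Å at the transition state of the ethyl member and C5-C9 at 2.15 Å at the transition state of the propyl member. The two remaining carbon-bound groups have C5-C9 at 2.16 Å at the transition state of the cyclopropyl member and C5-C9 at 2.19 Å at the transition state of the trifluoromethyl member. With oxygen on C8, the optimised structures have C5-C9 at 2.12 Å at the transition state of the methoxy member and C5-C9 at 2.16 Å at the transition state of the acetoxy member. The halogens bring C5-C9 at 2.13 Å at the transition state of the fluoro member, C5-C9 at 2.16 Å at the transition state of the chloro member and C5-C9 at 2.17 Å at the transition state of the bromo member. Sulfur brings C5-C9 at 2.23 Å at the transition state of the methylsulfonyl member. Hold those lengths against the barriers you have just heard.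

How evenly do the two new bonds come along? Start with the sulfur group: at the transition state of the methylsulfonyl member, C5-C9 and C4-C7 are about equally far along. In figures, C5-C9 has covered 36% of the way to its product bond order at the transition state of the methylsulfonyl member, and C4-C7 has covered 34% of the way to its product bond order. That structure has a synchronicity of 0.97 at the transition state of the methylsulfonyl member. Now turn to the methoxy member, where C5-C9 has covered 42% of the way to its product bond order at the transition state of the methoxy member, and C4-C7 has covered 32% of the way to its product bond order. Its transition state has a synchronicity of 0.87 at the transition state of the methoxy member.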